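I start from the reaction as drawn: `C[C:5](O)=[O:1].N[C:9](O)=[O:6]>>C[C:5]1(O)[O:6][C:9](N)(O)[O:1]1`. Which of the two new carbon-oxygen bonds has come further when the saddle point is reached?

I read the structures before anything else. One partner is `C[C:5](O)=[O:1]`, acetic acid. Its carbon C5 carries a methyl group, a hydroxyl group and the doubly bonded oxygen O1. The other partner is `N[C:9](O)=[O:6]`, carbamic acid. Its carbon C9 carries an amino group, a hydroxyl group and the doubly bonded oxygen O6. The product is `C[C:5]1(O)[O:6][C:9](N)(O)[O:1]1`, a ring of four atoms in which carbon and oxygen alternate. Two bonds form. C5-O6 forms, and it joins the carbon of the acetic acid to the oxygen of the carbamic acid. O1-C9 forms, and it makes the crosswise link. C5-O1 drops to a single bond. C9-O6 drops to a single bond. Each carbon keeps its hydroxyl group and its other substituent, and ends with four single bonds.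

Where does the path begin? I note that at the reactant end of the path the two partners lie side by side in one complex.

Now the atoms. What charge does each of the four reacting atoms carry at the three places?

Reactant end of the path, transition state, product end: in that order, the labelled atoms' IAO charges, at B3LYP-D3(BJ)/def2-SVP, in e: C5 0.55, 0.58, 0.58; O1 -0.46, -0.66, -0.48; C9 0.59, 0.65, 0.64; O6 -0.55, -0.47, -0.45.

I look at O1, the carbonyl oxygen of the acetic acid, which sits on C5 and will bond to C9. The calculation finds that O1 is more negative at the transition state than at either end of the path: by 0.20 e than at the reactant end, by 0.18 e than at the product end. I take that and move on.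

Now the bonds. Four of them change, all within the ring of four reacting atoms.

In the order reactant end of the path, transition state, product end, the bonds that change have these Wiberg orders (IAO basis, at B3LYP-D3(BJ)/def2-SVP): C5-O6 0.00, 0.64, 0.90; O1-C9 0.00, 0.30, 0.85; C5-O1 1.70, 1.15, 0.90; C9-O6 1.63, 1.11, 0.89.

I return to my opening question about the two forming bonds. In the calculation, of the bonds that form or break, C5-O6, which forms, has come furthest at the transition state, 72% of its change in bond order, and O1-C9, which forms, least, 36%. C5-O6 is the link at the methyl-bearing carbon. O1-C9 is the link at the amino-bearing carbon.

How evenly do the two go? The synchronicity at the transition state is 0.66: it is counted only over the bonds that form or break (C5-O6 and O1-C9), not over those that only change their order, and 1 would mean that all of them have gone through the same share of their change in bond order.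

What does the motion across the saddle point consist of? Here the transition state has a single imaginary frequency of 552i cm-1; of the stretching of the two forming bonds in that mode O1-C9 makes up the largest share, 67%. That bond ends at O1, the oxygen I looked at above.

One question is left: how high is the climb? The calculation gives a barrier in electronic energy above the separated molecules at ωB97M-V/def2-TZVP//B3LYP-D3(BJ)/def2-SVP in the gas phase that comes to 44.0 kcal/mol.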